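In `O=C[C@@H]1[C@@H](C(F)(F)F)[C@H:8]2[CH:6]=[N:9][C@@H:1]1[N:2]=[N:3]2>>O=C[C@@H]1[C@@H](C(F)(F)F)[CH:8]=[CH:6][N:9]=[CH:1]1.[N:3]#[N:2]`, a formyl group stands on the ring carbon bonded to C1, and a trifluoromethyl group stands on the ring carbon bonded to C8. As drawn, from left to right, this step is a retro-Diels-Alder loss of dinitrogen from the bicyclic adduct of an azine and an alkene. C1 and C8 are the two bridgeheads of the reactant, and each carries one hydrogen. One bridge holds N2 and N3, doubly bonded to each other, with N2 on C1 and N3 on C8. A second bridge holds N9 and C6, also doubly bonded to each other, with N9 on C1 and C6 on C8; C6 carries one hydrogen and N9 carries none. The third bridge is the pair of substituted carbons. The product side has two separate molecules. One is dinitrogen. The other is a single six-membered ring with one ring nitrogen and two ring double bonds. C8-N3 and N2-C1 break, and no pair of atoms unbonded in the reactant becomes bonded. N3-N2 rises to a triple bond. C8-C6 rises to a double bond, C1-N9 rises to a double bond, and N9-C6 drops to a single bond. The drawing gives C1 and C8 defined configurations in the reactant; in the product each is a doubly bonded ring carbon. The energies are electronic, in the gas phase; the two levels differ in how the energy is computed, not in the structures: the geometries are those of B3LYP-D3(BJ)/def2-SVP; a reaction energy is the difference between the separate, relaxed molecules of the two sides. This step's reaction energy is -36.1 kcal/mol at M06-2X/def2-TZVP and -33.9 kcal/mol at ωB97M-V/def2-TZVP; that is a shift of +2.2 kcal/mol. In this class, with 538 steps counted, the median shift is +2.1 kcal/mol, with eight of ten between +1.8 kcal/mol and +2.5 kcal/mol; this step, one of those counted, lies inside that span. As to a further step of the class, its reaction energy at M06-2X/def2-TZVP plus 2.1 kcal/mol stands for the one at ωB97M-V/def2-TZVP, with a margin of 0.4 kcal/mol (how far that span reaches from its median); the margin is on the shift between the two levels alone, not on how accurate either level is. This step by the rule: -36.1 kcal/mol plus 2.1 kcal/mol comes to -34.0 kcal/mol, against -33.9 kcal/mol at ωB97M-V/def2-TZVP; the difference, 0.1 kcal/mol, is inside the margin.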